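The forecaster saw two drawn molecules, the product, the bonds that change, and the method to be used. It saw no energy, no distance and no bond order.

Which molecule is which? Partner A is `[CH2:4]=[CH:3][C:1](=[CH2:7])Br`, which bears C1, C3, C4 and C7, and partner B is `O=C1CC[CH:9]=[C:5]1Br`, which bears C5 and C9. In partner A the four carbons run C7, C1, C3, C4, with bromine on C1. In partner B the double bond C5-C9 lies in a five-membered ring, and C5 bears both a bromine and the carbonyl carbon.

What has to happen can be read off the drawings. C4-C5 forms and C7-C9 forms, so a six-membered ring closes onto the ketone ring. C3-C1 rises to a double bond. C4-C3 drops to a single bond, and C1-C7 drops to a single bond as well. C5-C9 drops to a single bond too. The approach considered is the exo one.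

How did the forecaster get from there to distances? The forecaster reasoned that the carbonyl group makes C9 the more electrophilic end of the double bond of the enone. It reasoned that C5 is the end that becomes a quaternary centre carrying bromine. C7-C9 was therefore expected to be the shorter contact at the saddle point, and C4-C5 was expected to be noticeably longer.

How did it come to a barrier? The forecaster thought that the bromine on C1 would take something from the nucleophilic character of the four-carbon unit. It reasoned that bringing two free molecules into one would cost translational and rotational entropy, and that the free energy of activation should carry this cost.

What look did it give the saddle point? The forecaster judged that its two distances would lie about midway between reactants and product. The transition state was accordingly expected to be central.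

Now to the optimised saddle point, whose reacting atoms form a ring of six atoms. It has a single imaginary frequency of 497i cm-1. The contact at the carbon next to the carbonyl group comes out with a C4-C5 distance of 2.50 Å at the transition state. On this length, the forecast of 2.45 Å for C4-C5 came out 0.05 Å too short, which counts as a hit.

The other contact is the one at the ring carbon that carries a hydrogen. Here the structure shows a C7-C9 distance of 2.07 Å. The forecast of 2.20 Å for C7-C9 came out 0.13 Å too long, which counts as a hit.

How far have the bonds come? A convention is needed for this question: bond orders are Wiberg bond orders in the IAO basis and charges are IAO charges. In these terms, the bond order of C7-C9 at the transition state, 0.46, is larger than that of C4-C5, 0.24. Counted as progress, C4-C5 has made 23% of its change in bond order at the transition state, while C7-C9 has made 47% of its change in bond order. For the pair, the two forming bonds have made 35% of their change in bond order on average. That leads to the place of the saddle point along the path: the blind forecast that the transition state would be central does not hold: the transition state is early.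

How is charge shared between the two molecules at this point? In the calculation partner A has given up 0.10 e of charge at the transition state.

How high is the climb? Its convention is this: barriers are counted from the separated molecules; unless something else is named they are given in free energy (low modes after Grimme, 1 M), in the gas phase, at B3LYP-D3(BJ)/def2-SVP. Other functionals on the same geometry give a sense of the spread, among them a barrier of 26.8 kcal/mol in free energy (low modes after Grimme, 1 M) above the separated molecules at PBE0-D3(BJ)/def2-SVP//B3LYP-D3(BJ)/def2-SVP in the gas phase. A further one yields a barrier of 35.4 kcal/mol in free energy (low modes after Grimme, 1 M) above the separated molecules at ωB97M-V/def2-TZVP//B3LYP-D3(BJ)/def2-SVP in the gas phase. The method of the geometry itself arrives at a barrier of 28.4 kcal/mol in free energy (low modes after Grimme, 1 M) above the separated molecules at B3LYP-D3(BJ)/def2-SVP in the gas phase. As to the height, the blind forecast of 28.5 kcal/mol for the barrier in free energy (low modes after Grimme, 1 M) above the separated molecules at B3LYP-D3(BJ)/def2-SVP in the gas phase came out 0.1 kcal/mol too high, which counts as a hit.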